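Start with what the drawing of `COC(=O)[N-:2]/[N+:4](C)=[N:7]/C` shows. Three nitrogens stand in a chain. The end atom N2 carries the ester group and a formal negative charge, the middle atom N4 carries a methyl group and a formal positive charge, and the other end atom N7 carries a methyl group of its own. The other molecule, `c1cc([C:1]#[CH:5])co1`, is a terminal alkyne: C1 is bonded to a furan ring, and C5 carries a hydrogen atom. So each molecule has two different ends.

Which end meets which? Two pairings are open from the same two molecules. On path 2, N7 bonds to C1 and N2 bonds to C5, and the product is `COC(=O)[N:2]1[CH:5]=[C:1](c2ccoc2)[N:7](C)[N:4]1C`. On path 1, N7 bonds to C5 and N2 bonds to C1, and the product is `COC(=O)[N:2]1[C:1](c2ccoc2)=[CH:5][N:7](C)[N:4]1C`. Either way two new bonds form, the double bond N4-N7 drops to a single bond, and the triple bond C1-C5 ends as a double bond inside a ring of five atoms. The two products differ in their neighbours. In the product of path 2, the carbon bearing the furan ring stands next to N7 with its methyl group, and the ester group on N2 stands next to the carbon bearing the hydrogen. In the product of path 1, the ester group and the furan ring stand on neighbouring ring atoms.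

What should the structures alone lead one to? The forecaster reasoned that the furan ring would be a donor and would place the largest orbital amplitude on C5. It reasoned that the ester group would draw charge from N2, and that N2 should then pair with C5. N7 was thought to be the more nucleophilic end, suited to C1. Path 2 would realise this matching. Path 1 would invert it and would put the ester group and the furan ring on adjacent atoms, which the forecaster expected to add a penalty. The forecaster expected that path 2 would have the lower barrier.

Energies are given in electronic energy at ωB97M-V/def2-TZVP//B3LYP-D3(BJ)/def2-SVP in the gas phase, unless something else is named, and a barrier is counted from the separated molecules. Concerning the two barriers, the blind forecast that path 2 would have the lower barrier does not hold: the barrier in electronic energy above the separated molecules at ωB97M-V/def2-TZVP//B3LYP-D3(BJ)/def2-SVP in the gas phase on path 2, 11.5 kcal/mol, and that on path 1, 11.1 kcal/mol, are about the same.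

Set side by side, the barrier in electronic energy above the separated molecules at ωB97M-V/def2-TZVP//B3LYP-D3(BJ)/def2-SVP in the gas phase of path 1 and that of path 2 lie 0.4 kcal/mol apart, which counts as about the same. Path 1 and path 2 lie too close to name a winner.

What do the two saddle points look like? Both ring closures pass through a transition state in which the reacting atoms form a ring of five atoms. By bond order is meant the Wiberg bond order in the IAO basis, by charge the IAO charge, at B3LYP-D3(BJ)/def2-SVP. The transition state is early in both paths.

How far have the new bonds come? For one pairing, N7-C1 has covered 26% of the way to its product bond order at the transition state of path 2, and N2-C5 has covered 35% of the way to its product bond order. For the other pairing, N7-C5 has covered 33% of the way to its product bond order at the transition state of path 1, and N2-C1 has covered 25% of the way to its product bond order.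

Where does the charge sit at these two points? At the end nitrogens of the chain, the charge on N7 at the transition state of path 2, -0.20 e, is more negative than that at the transition state of path 1, -0.17 e. At the nitrogen bearing the ester group, the charge on N2 at the transition state of path 2, -0.26 e, is more positive than that at the transition state of path 1, -0.30 e. The alkyne carbons carry -0.05 e on C1 at the transition state of path 2 and -0.16 e on C5. Their counterparts carry -0.03 e on C1 at the transition state of path 1 and -0.21 e on C5.

Beyond the saddle points lie the two products. The reaction energy in electronic energy between the separate, relaxed molecules of the two sides at ωB97M-V/def2-TZVP//B3LYP-D3(BJ)/def2-SVP in the gas phase on path 2, -64.5 kcal/mol, is lower than that on path 1, -61.6 kcal/mol.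

For the same two saddle points, the barrier in electronic energy above the separated molecules at B3LYP-D3(BJ)/def2-SVP in the gas phase on path 2, 6.2 kcal/mol, and that on path 1, 5.3 kcal/mol, are about the same.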